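`COC1=[CH:10][C@@:3]2(C(C)(C)C)[N:6]=[N:5][C@@H:1]1[N:4]=[N:9]2`

Notes to self, one bicyclic compound, read from the drawing outward.

Start with what sits where. C3 is a bridgehead carbon and carries the tert-butyl group. C1 is the other bridgehead and carries a hydrogen. Right next to C1 stands a ring carbon with the methoxy group on it. That carbon is double-bonded to C10, and C10 is joined to C3. This makes one bridge of two carbons between the bridgeheads. The second bridge is N5 and N6, double-bonded to each other, with N5 on C1 and N6 on C3. The third bridge is N4 and N9, also double-bonded to each other, with N4 on C1 and N9 on C3.

The reaction as drawn: `COC1=[CH:10][C@@:3]2(C(C)(C)C)[N:6]=[N:5][C@@H:1]1[N:4]=[N:9]2>>COc1[cH:1][n:5][n:6][c:3](C(C)(C)C)[cH:10]1.[N:4]#[N:9]`.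

The step drawn here, read from left to right, is a retro-Diels-Alder loss of dinitrogen from the bicyclic adduct of an azine and an alkyne.

Reading the two sides against each other: C3-N9 breaks and N4-C1 breaks. These are the links of the third bridge, one at each bridgehead, and N4 and N9 leave as dinitrogen. The other product is one six-membered ring with two neighbouring nitrogens. Its atoms are C1, N5, N6, C3, C10 and the methoxy carbon. The tert-butyl group stays on C3, and the methoxy group stays on its carbon, between C1 and C10 in the new ring. Two things are open: where the transition state lies, and how the two breaking bonds share the change.

Conventions first: the level is B3LYP-D3(BJ)/def2-SVP in the gas phase, the energies are given in electronic energy and a barrier is counted from the minimum at the reactant end of the path, unless something else is named. By bond order is meant the Wiberg bond order in the IAO basis, by charge the IAO charge.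

Now along the path, from the reactant end. The path runs in one stage. Where on that path does the transition state lie? The transition state comes at 14% of the stretch of the path in which the bonds change. To see the atoms there, take C3-N9 and N4-C1. At 14% of the stretch of the path in which the bonds change, the electronic energy at B3LYP-D3(BJ)/def2-SVP in the gas phase is 1.2 kcal/mol above the minimum at the reactant end of the path, with C3-N9 at 1.70 Å (bond order 0.69), N4-C1 at 1.67 Å (0.72).

How high is the barrier? The climb comes out as a 1.2 kcal/mol barrier above the minimum at the reactant end of the path, in electronic energy at B3LYP-D3(BJ)/def2-SVP in the gas phase. Right beside it stands a 2.2 kcal/mol barrier above the minimum at the reactant end of the path, in electronic energy at ωB97M-V/def2-TZVP//B3LYP-D3(BJ)/def2-SVP in the gas phase.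

At the transition state, how far have the two breaking bonds come? At the transition state the two breaking bonds stand, on average, at 22% of their change in bond order; under 40% counts as early and over 60% as late, so it is early; the per cent of the stretch measures something else, the place on the way. C3-N9 and N4-C1 are about equally far along at the transition state.

Do C3-N9 and N4-C1 change one after the other, or together? Along the path C3-N9 and N4-C1 change together. And where does each of them reach the midpoint of its change? C3-N9 reaches half of its change at 32% of the stretch of the path in which the bonds change, and N4-C1 reaches half of its change at 33% of that stretch.

Then look at C3-N9 and N4-C1 once more. At 75% of the stretch of the path in which the bonds change, the electronic energy at B3LYP-D3(BJ)/def2-SVP in the gas phase is 33.6 kcal/mol below the minimum at the reactant end of the path, with C3-N9 at 2.24 Å (bond order 0.10), N4-C1 at 2.29 Å (0.10).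

At 75% of that stretch the path is not yet at its end: the energy there lies 29.9 kcal/mol above the minimum at the product end of the path. The whole step comes with a reaction energy that comes to -63.5 kcal/mol between the minima at the two ends of the path, in electronic energy at B3LYP-D3(BJ)/def2-SVP in the gas phase.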